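Methoxymethyl member, then isobutyl member: `COC/[N:4]=[C:8](\C)[O:9][C:2](C)=O>>COC[N:4]([C:8](C)=[O:9])[C:2](C)=O` and `CC(C)C/[N:4]=[C:8](\C)[O:9][C:2](C)=O>>CC(C)C[N:4]([C:2](C)=O)[C:8](C)=[O:9]`.

As drawn, from left to right, either reaction is a Mumm rearrangement.

Same skeleton in both reactants, so start there. C8 carries a methyl group, is double-bonded to N4 and single-bonded to O9. O9 is bonded in turn to C2, the carbon of an acetyl group, which holds its own methyl group and a carbonyl oxygen. No ring anywhere in the drawing. The bond changes are shared by the methoxymethyl member and the isobutyl member: N4-C2 forms and O9-C2 breaks, so the acetyl group passes from O9 to N4, both of which are bonded to C8. C8-O9 rises to a double bond and C8-N4 drops to a single bond.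

The one change is the group on N4, an atom that gains a bond in the reaction. In the methoxymethyl member that group is a methylene carbon bearing a methoxy oxygen. In the isobutyl member it is a methylene carbon bearing a carbon with two methyl groups. Each product is an imide: N4 carries the varied group and two acetyl groups, one built on C8 with O9 as its carbonyl oxygen, the other built on C2.

No lower barrier is named where the two lie within 1.0 kcal/mol; the energies in both media rest on the geometries optimised in the gas phase; the kind of energy and the level stay the same throughout: electronic energy, at B3LYP-D3(BJ)/def2-SVP; both members' barriers are counted from the reactant at its lowest located minimum.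

The barriers in the gas phase are 16.4 kcal/mol for the methoxymethyl member and 18.3 kcal/mol for the isobutyl member; the methoxymethyl member's is the lower by 1.9 kcal/mol.

In a conductor-like polarizable continuum model of toluene the calculation gives 16.3 kcal/mol for the methoxymethyl member and 17.8 kcal/mol for the isobutyl member: the methoxymethyl member has the lower barrier, by 1.5 kcal/mol.

Set against the gas phase, the conductor-like model of toluene moves the methoxymethyl member's barrier by -0.1 kcal/mol and the isobutyl member's by -0.5 kcal/mol; taken as the isobutyl member's barrier less the methoxymethyl member's, the gap is +1.9 kcal/mol in the gas phase and +1.5 kcal/mol in the conductor-like model of toluene, a move of 0.4 kcal/mol.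

Among 136 counted pairs that 109 reactions of the class form, the same change of medium moves a barrier by 0.3 kcal/mol in the median and a pair's gap by 0.3 kcal/mol, sizes without sign; eight of ten gaps move by 0.5 kcal/mol or less; the order that is called in the gas phase, in 70 pairs, stands in the conductor-like model of toluene in 61, is turned round in none and is too close to call in 9; the count takes in this pair too.

When a further pair of the class is taken up, carry the gap over from the gas phase to the conductor-like model of toluene unchanged and allow 0.5 kcal/mol, which covers eight cases of ten; a barrier's own median move, 0.3 kcal/mol, does not exceed a gap's 0.3 kcal/mol; none of these numbers says how accurate the continuum model is.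

This pair's gap moves by 0.4 kcal/mol, within the allowance of 0.5 kcal/mol; the pair's order holds: the methoxymethyl member has the lower barrier in the gas phase and in the conductor-like model of toluene.

How often such an estimate holds was counted on some computed cases of the class; for further cases it may hold less often.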